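In `COC(=O)[C:4](/[CH:3]=[N:2]/C)=[N+:1]=[N-:8]>>COC(=O)[c:4]1[cH:3][n:2](C)[n:8][n:1]1` the one bond that has to be made is N2-N8, and it forms. As drawn, from left to right, this step is a ring closure of an alpha-diazoimine to a 1,2,3-triazole. The reactant is a methyl ester whose alpha carbon, C4, carries the diazo unit: C4 is double-bonded to N1 and N1 is double-bonded to N8, with a formal positive charge on N1 and a formal negative charge on N8. Besides N1, C4 bears the ester carbon and C3. C3 carries one hydrogen and is double-bonded to N2, the imine nitrogen, which bears a methyl group. The atoms N8, N1, C4, C3 and N2 make up an open chain with N2 and N8 at its ends. The new bond N2-N8 closes a five-membered ring with three nitrogen atoms, and both formal charges are gone. N2-C3 and C4-N1 drop to single bonds and C3-C4 gains double-bond character. N2 now bears C3, N8 and the methyl group. Barriers from the reactant at its lowest located minimum, in electronic energy, in the gas phase, on geometries optimised at B3LYP-D3(BJ)/def2-SVP. From B3LYP-D3(BJ)/def2-SVP to B3LYP-D3(BJ)/def2-TZVP this step's barrier goes from 7.4 kcal/mol to 8.4 kcal/mol: by +1.0 kcal/mol. Over 80 steps of the class, computed alike, that change has a median of +1.0 kcal/mol; its middle eight tenths run from +0.5 kcal/mol to +1.3 kcal/mol: this step lies inside that span. What carries over to a next step computed alike is the barrier at B3LYP-D3(BJ)/def2-SVP plus the class's median, with an allowance of 0.5 kcal/mol, as an estimate of the barrier at B3LYP-D3(BJ)/def2-TZVP: of the steps counted, eight of ten or more bear that out. On this step itself the barrier at B3LYP-D3(BJ)/def2-SVP lies 1.0 kcal/mol from the one at B3LYP-D3(BJ)/def2-TZVP; the median added brings it to 8.4 kcal/mol, 0.0 kcal/mol away: within the allowance. This step is itself among the 80 steps counted.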